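The bonds to be made and broken are read from the reaction as drawn, `C[C:7]1(C)[CH:2]=[C:4](Oc2ccccc2)[CH:6]=[CH:5][S:9]1>>C[C:7](C)=[CH:2]/[C:4](Oc1ccccc1)=[CH:6]\[CH:5]=[S:9]`. The step drawn here, read from left to right, is a six-electron ring opening of a 2H-thiopyran, in which the bond from sulfur to the saturated ring carbon breaks, to an open-chain thiocarbonyl compound with a cis middle double bond. S9-C7 is the one bond marked to break, and the other changes are changes of bond order between atoms that are already joined. The reactant is a six-membered ring of one sulfur and five carbon atoms, running S9, C5, C6, C4, C2, C7 and back to S9. Its two ring double bonds are C2-C4 and C6-C5, and the single bond C4-C6 links them. C7 is the saturated ring carbon: besides its bonds to S9 and C2, it bears two methyl groups. C4 carries a phenoxy group, whose oxygen links that ring carbon to an unsubstituted phenyl ring. C2, C5 and C6 each carry one hydrogen. S9 has two bonds, to C5 and C7, and bears no hydrogen. No atom of the molecule carries a formal charge. S9-C7 breaks. At the sulfur end, S9-C5 rises to a double bond and C6-C5 drops to a single bond. Along the carbon chain, C4-C6 rises to a double bond, C2-C4 drops to a single bond, and C7-C2 rises to a double bond. New in the product is an open chain with a terminal sulfur, S9, bound to C5 alone, while C7 has three bonded partners: the two methyl carbons and C2.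

The two barriers are taken from the reactant at its lowest located minimum; one level serves throughout, B3LYP-D3(BJ)/def2-SVP, for geometries and harmonic frequencies too; free energies are for an ideal gas at 1 atm, 298.15 K; in this class one molecule passes through the saddle point. To the electronic barrier are added the changes in zero-point energy and thermal enthalpy and the entropy term, which is minus the temperature times the change in entropy. -1.5 kcal/mol: that is the correction of this step, whose barrier is 19.0 kcal/mol in electronic energy and 17.5 kcal/mol in free energy. One molecule keeps its translation and nearly all its rotation: the entropy term alone comes to -0.2 kcal/mol. Over 53 counted steps of the class: a median correction of -1.6 kcal/mol, -2.2 kcal/mol to -1.4 kcal/mol for four in five; this step's correction lies inside that range. An estimate for a further step of the class: its electronic barrier with 1.6 kcal/mol taken off, give or take 0.6 kcal/mol; at least four counted steps in five bear that out. 19.0 kcal/mol less 1.6 kcal/mol leaves 17.4 kcal/mol; computed: 17.5 kcal/mol; the gap, 0.1 kcal/mol, lies inside the margin. On the same geometries the more reliable ωB97M-V/def2-TZVP gives this step an electronic barrier of 27.3 kcal/mol.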